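Both reactions join the same aldehyde, `O=CCc1cccnc1`, to a diene through the two end carbons of that diene, and the same atoms react in each. The bromo member is drawn as `Br[C:9]([CH:8]=[CH2:3])=[CH2:5].c1cncc(C[CH:1]=[O:7])c1>>Br[C:9]1=[CH:8][CH2:3][C@@H:1](Cc2cccnc2)[O:7][CH2:5]1`. C3 bonds to the carbonyl carbon C1 and C5 bonds to the carbonyl oxygen O7, so two bonds form and a six-membered ring closes with oxygen in it. C3-C8 drops to a single bond, C9-C5 drops to a single bond, C1-O7 drops to a single bond, and C8-C9 rises to a double bond. The pyridylmethyl group on C1 is common to both reactions.

One thing differs, the group on C9. The bromo member carries bromine there, as in `[CH2:3]=[CH:8][C:9](=[CH2:5])Br`, and the formyl member carries a formyl group, as in `[CH2:3]=[CH:8][C:9](=[CH2:5])C=O`. No new bond forms at C9 itself. It stands next to C5, an atom that takes up a new bond, and two bonds away from C3 by way of C8. The discussion here concerns these two members alone, and three questions are open. How high is the barrier with each group? Does the exchange at C9 show in the new bond at its neighbour C5, in the new bond at C3, or in both? Where does each step end?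

For the energies that follow, unless the sentence names something else, read every energy as electronic energy at ωB97M-V/def2-TZVP on geometries from B3LYP-D3(BJ)/def2-SVP in the gas phase and every barrier as measured from the separated molecules. In the calculation, going from the bromo member to the formyl member lowers the barrier in electronic energy above the separated molecules at ωB97M-V/def2-TZVP//B3LYP-D3(BJ)/def2-SVP in the gas phase by 4.8 kcal/mol, from 25.5 kcal/mol to 20.7 kcal/mol.

Now the two transition states, side by side. In each, the reacting atoms form a ring of six atoms, and the shape is exo. The new bond at the neighbour of C9 comes up for inspection at this point. In the optimised structures, C5-O7 at the transition state of the bromo member, 2.02 Å, is longer than that bond at the transition state of the formyl member, 1.97 Å. Then the new bond at the other end of the diene: C3-C1 at the transition state of the bromo member, 2.06 Å, is shorter than that bond at the transition state of the formyl member, 2.11 Å.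

Lengths are one measure of these bonds, and progress along each bond's own change is another. How far has each new bond come? By bond order is meant the Wiberg bond order in the IAO basis, at B3LYP-D3(BJ)/def2-SVP. On that measure, the two members are about the same in the share of its change in bond order that C3-C1 has made and the share of its change in bond order that C5-O7 has made, all at the transition state. As for the place on the path, the transition state is central in both members.

The step ends at `BrC1=CC[C@@H](Cc2cccnc2)OC1` for the bromo member and at `O=CC1=CC[C@H](Cc2cccnc2)OC1` for the formyl member. Comparing these two ends, the reaction energy in electronic energy between the separate, relaxed molecules of the two sides at ωB97M-V/def2-TZVP//B3LYP-D3(BJ)/def2-SVP in the gas phase for the bromo member, -29.9 kcal/mol, is higher than that for the formyl member, -32.9 kcal/mol.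

How far does the effect on the barrier hang on the level of theory? The calculation adds that the barrier in electronic energy above the separated molecules at B3LYP-D3(BJ)/def2-SVP in the gas phase for the bromo member, 19.5 kcal/mol, is higher than that for the formyl member, 15.1 kcal/mol.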